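`O=[S:2]1(=O)[CH2:3][C:5](F)=[CH:6][C@H:8]1c1ccccc1>>O=[S:2]=O.F[C:5](=[CH2:3])/[CH:6]=[CH:8]\c1ccccc1`

`O=[S:2]1(=O)[CH2:3][C:5](Cl)=[CH:6][C@H:8]1c1ccccc1>>O=[S:2]=O.Cl[C:5](=[CH2:3])/[CH:6]=[CH:8]\c1ccccc1`

Each of the two reactions drawn here, read from left to right, is a cheletropic loss of sulfur dioxide from a 3-sulfolene to a diene.

The single change: the fluoro member has fluorine on C5, where the chloro member has chlorine; every other atom is drawn alike. Each reactant is a five-membered cyclic sulfone, its sulfur carrying two oxygens. Going round the ring: S2 is bonded to the methylene C3, C3 to C5, C5 to C6 by the ring double bond, C6 to C8, and C8 back to S2. C8 is the stereocentre and carries the phenyl ring. The bond changes are the same in both members. C3-S2 breaks and C8-S2 breaks, and no bond forms between atoms that were unbonded. C3-C5 rises to a double bond, C6-C8 rises to a double bond, and C5-C6 drops to a single bond. The halogen is on C5, which holds neither breaking bond but is directly bonded to C3, one end of C3-S2. C8, the other carbon end, is two bonds from C5. The products are sulfur dioxide, made of S2 and its two oxygens, and an open-chain diene. In that diene, C3 is a terminal methylene on C5, the halogen stays on C5, and the phenyl ring on C8 is drawn cis to C5 across C6-C8.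

No structure is optimised anew for either level: the geometries are those of B3LYP-D3(BJ)/def2-SVP; both members' barriers are counted from the reactant at its lowest located minimum; the numbers compared are electronic energies in the gas phase; which barrier is the lower is said only for gaps over 1.0 kcal/mol.

At M06-2X/def2-TZVP the calculation gives 30.3 kcal/mol for the fluoro member and 31.9 kcal/mol for the chloro member; the gap is 1.6 kcal/mol, and the lower barrier is the fluoro member's.

At ωB97M-V/def2-TZVP, the fluoro member has a barrier of 32.8 kcal/mol and the chloro member one of 34.5 kcal/mol; between the two lies a gap of 1.7 kcal/mol, the fluoro member being the lower.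

Between M06-2X/def2-TZVP and ωB97M-V/def2-TZVP the two barriers move by +2.5 kcal/mol (the fluoro member) and +2.6 kcal/mol (the chloro member): the gap (the chloro member's barrier less the fluoro member's) goes from +1.6 kcal/mol to +1.7 kcal/mol and so moves by 0.1 kcal/mol.

Over 397 counted pairs, made of 293 reactions of this class, the median size of a barrier's move is 2.1 kcal/mol, that of a gap's move 0.2 kcal/mol; 0.4 kcal/mol or less is the move of eight gaps in ten; counted over the 240 pairs whose gap is called at M06-2X/def2-TZVP: the same order at ωB97M-V/def2-TZVP in 227, the other order in none, too close to call in 13; this pair is one of those counted.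

For a further pair of this class, take the gap at M06-2X/def2-TZVP as the estimate of the gap at ωB97M-V/def2-TZVP, usually to within 0.4 kcal/mol; a single barrier is another matter: its median move, 2.1 kcal/mol, is at least twice the gap's, 0.2 kcal/mol; none of these numbers says how accurate either level is.

This pair's own move of the gap, 0.1 kcal/mol, lies within the 0.4 kcal/mol that covers eight cases of ten; the order of the two holds, with the fluoro member the lower at M06-2X/def2-TZVP as at ωB97M-V/def2-TZVP.

How often such an estimate holds was counted on some computed cases of the class; for further cases it may hold less often.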